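`C1CC([CH2:1]/[CH:7]=[CH:11]\[CH:4]=[CH:3]/[CH:5]=[CH2:2])C1`

Study note on this step, reading the drawing before anything else. C1 carries H1 and the cyclobutyl ring, and it is bonded to C7, the start of a triene chain that runs C7, C11, C4, C3, C5, C2. C2 is the methylene end of that chain. The reaction as drawn: `C1CC([CH2:1]/[CH:7]=[CH:11]\[CH:4]=[CH:3]/[CH:5]=[CH2:2])C1>>C1CC(/[CH:1]=[CH:7]/[CH:11]=[CH:4]\[CH:3]=[CH:5]/[CH3:2])C1`.

H1 leaves C1 and ends up on C2, so the C1-H1 bond breaks and the H1-C2 bond forms. C1-C7, C11-C4 and C3-C5 each rise to a double bond. C7-C11, C4-C3 and C5-C2 each drop to a single bond. The step drawn here, read from left to right, is a [1,7]-sigmatropic hydrogen shift.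

How high should the climb be, judging from the structures alone? The forecaster reasoned that the twisted cyclic transition state would cost something, but that the six pi electrons and the migrating hydrogen would form a well-stabilised array. The forecaster thought that the cyclobutyl ring would stabilise partial radical or cationic character at C1, and that the barrier should sit a bit below that of a bare triene. For the energy of the whole step, the forecaster reasoned that moving a terminal double bond inward would stabilise the product, and that the two cis double bonds kept in the product should hold the gain down. A mildly downhill step would be the outcome.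

Now the calculation. Unless something else is named, an energy here is an electronic energy at ωB97M-V/def2-TZVP on geometries from B3LYP-D3(BJ)/def2-SVP in the gas phase, and a barrier is counted from the reactant at its lowest located minimum. The bare electronic climb comes out as a barrier of 26.9 kcal/mol in electronic energy above the reactant at its lowest located minimum at ωB97M-V/def2-TZVP//B3LYP-D3(BJ)/def2-SVP in the gas phase. The blind forecast of 22.0 kcal/mol for the barrier in electronic energy above the reactant at its lowest located minimum at ωB97M-V/def2-TZVP//B3LYP-D3(BJ)/def2-SVP in the gas phase lies 4.9 kcal/mol under the calculated value.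

Next, the kinds of energy for this one saddle point. Zero-point energy brings a barrier of 24.1 kcal/mol in electronic energy with zero-point energy above the reactant at its lowest located minimum at ωB97M-V/def2-TZVP//B3LYP-D3(BJ)/def2-SVP in the gas phase. The enthalpy version is a barrier of 23.3 kcal/mol in enthalpy above the reactant at its lowest located minimum at ωB97M-V/def2-TZVP//B3LYP-D3(BJ)/def2-SVP in the gas phase. The harmonic treatment gives a barrier of 26.1 kcal/mol in free energy (harmonic, 1 atm) above the reactant at its lowest located minimum at ωB97M-V/def2-TZVP//B3LYP-D3(BJ)/def2-SVP in the gas phase. With the low modes handled separately, the calculation has a barrier of 25.4 kcal/mol in free energy (low modes after Grimme, 1 atm) above the reactant at its lowest located minimum at ωB97M-V/def2-TZVP//B3LYP-D3(BJ)/def2-SVP in the gas phase.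

The standard state of a free energy for dissolved species fixes each one at unit molar concentration, in place of unit pressure. On that footing the two treatments give a barrier of 26.1 kcal/mol in free energy (harmonic, 1 M) above the reactant at its lowest located minimum at ωB97M-V/def2-TZVP//B3LYP-D3(BJ)/def2-SVP in the gas phase and a barrier of 25.4 kcal/mol in free energy (low modes after Grimme, 1 M) above the reactant at its lowest located minimum at ωB97M-V/def2-TZVP//B3LYP-D3(BJ)/def2-SVP in the gas phase.

Then the levels of theory, on unchanged geometries. With the saddle point and the minima on both sides kept as optimised at B3LYP-D3(BJ)/def2-SVP, the barrier in electronic energy above the reactant at its lowest located minimum in the gas phase comes to 20.7 kcal/mol at B3LYP-D3(BJ)/def2-SVP, 24.1 kcal/mol at B3LYP/6-31G(d), 25.6 kcal/mol at M06-2X/def2-TZVP, 24.3 kcal/mol at ωB97X-D/6-311+G(d,p) and 26.9 kcal/mol at ωB97M-V/def2-TZVP. Measured against the geometry's own level, in electronic energy in the gas phase, the change from B3LYP-D3(BJ)/def2-SVP to B3LYP/6-31G(d)//B3LYP-D3(BJ)/def2-SVP raises the barrier, counted from the reactant at its lowest located minimum, by 3.4 kcal/mol. Likewise, in electronic energy in the gas phase, the change from B3LYP-D3(BJ)/def2-SVP to M06-2X/def2-TZVP//B3LYP-D3(BJ)/def2-SVP raises the barrier, counted from the reactant at its lowest located minimum, by 4.9 kcal/mol. And in electronic energy in the gas phase, the change from B3LYP-D3(BJ)/def2-SVP to ωB97X-D/6-311+G(d,p)//B3LYP-D3(BJ)/def2-SVP raises the barrier, counted from the reactant at its lowest located minimum, by 3.6 kcal/mol.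

Last, where the step leads. The path ends with a reaction energy of -3.4 kcal/mol in electronic energy between the minima at the two ends of the path at ωB97M-V/def2-TZVP//B3LYP-D3(BJ)/def2-SVP in the gas phase. The geometry's level has a reaction energy of -4.1 kcal/mol in electronic energy between the minima at the two ends of the path at B3LYP-D3(BJ)/def2-SVP in the gas phase. The step also shows a reaction energy of -2.7 kcal/mol in electronic energy between the separate, relaxed molecules of the two sides at ωB97M-V/def2-TZVP//B3LYP-D3(BJ)/def2-SVP in the gas phase. The blind forecast of -3.0 kcal/mol for the reaction energy in electronic energy between the separate, relaxed molecules of the two sides at ωB97M-V/def2-TZVP//B3LYP-D3(BJ)/def2-SVP in the gas phase lies 0.3 kcal/mol under the calculated value and counts as a hit.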